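`[CH2:6]=[CH2:4].C/[N:7]=[N+:9](\[O-:5])[NH:1]C`

Two bonds have to be made in this step: C6-N1 forms and C4-N7 forms. One bond has to be given up: N1-N9 breaks. The partners are ethene, `[CH2:6]=[CH2:4]`, and the nitrogen chain `C/[N:7]=[N+:9](\[O-:5])[NH:1]C`, in which N9 carries the formal positive charge, O5 the negative one, and N7 and N1 stand on either side of N9. In the product `C[N:7]([CH2:4][CH2:6][NH:1]C)[N:9]=[O:5]` the two carbon atoms lie between N7 and N1. N9 stays on N7 and keeps O5, now drawn as a nitroso group. N9-O5 rises to a double bond. C4-C6 drops to a single bond, and so does N7-N9. The amino nitrogen N1 is detached from N9 and ends on carbon, all in the same step.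

What the drawn structures leave open is the cost. How high does the saddle point stand above the two free molecules? And how does that height depend on the level at which the energy is evaluated, when the geometries are kept as they were optimised?

A convention is needed for what comes next: the level is B3LYP-D3(BJ)/def2-SVP in the gas phase and the energies are given in electronic energy, unless something else is named; a barrier is counted from the separated molecules. For the saddle point the optimisation itself yields a 34.3 kcal/mol barrier in electronic energy above the separated molecules at B3LYP-D3(BJ)/def2-SVP in the gas phase.

The other two levels enter as single points on the same set of optimised structures. One of them assigns the step a 39.8 kcal/mol barrier in electronic energy above the separated molecules at M06-2X/def2-TZVP//B3LYP-D3(BJ)/def2-SVP in the gas phase. Set against the level of the geometry, going from B3LYP-D3(BJ)/def2-SVP to M06-2X/def2-TZVP//B3LYP-D3(BJ)/def2-SVP, in electronic energy in the gas phase, raises the barrier, counted from the separated molecules, by 5.4 kcal/mol.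

The remaining single-point level assigns a 40.3 kcal/mol barrier in electronic energy above the separated molecules at ωB97M-V/def2-TZVP//B3LYP-D3(BJ)/def2-SVP in the gas phase. Again with the level of the geometry as reference, going from B3LYP-D3(BJ)/def2-SVP to ωB97M-V/def2-TZVP//B3LYP-D3(BJ)/def2-SVP, in electronic energy in the gas phase, raises the barrier, counted from the separated molecules, by 6.0 kcal/mol.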